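A: Compound P, `n1c2n([cH:5][c:6](-[c:1]3[cH:8]ccc[c:4]3[S:3]C)[c:7]2c([CH3:2])nc1)[C@@H]1O[C@H](CO)[C@@H](O)[C@H]1O`. Begin at the sugar, a five-membered ring with one oxygen and a hydroxymethyl arm. Its carbon beside that oxygen bears a ring nitrogen of a fused system: a five-membered ring sharing an edge with a six-membered ring that holds two nitrogens and a methyl group.

B: Go around the five-membered ring through C5 to C6, and C1-C6 leads out to a benzene ring.

A: The source of energies and structures is the neural network potential OrbMol v2.

B: Compound Q, `N(c1ccccc1[N+](=O)[O-])C(C[S:11][c:15]1ncn[cH:17][c:12]1-[c:16]1[cH:13]ccc2[c:19]1[cH:20]ccc2)=O`. Begin at the nitrobenzene ring. Its amide nitrogen leads to the carbonyl, then a methylene, then sulfur, then C15, in a six-membered ring with two nitrogens. One step on stands C12, and C12-C16 leads out to a naphthalene unit.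

A: The step, each time, is the passage of two joined aromatic rings through one plane. Both bonds join a single six-membered ring to a fused system.

B: The single ring is benzene in compound P and carries two nitrogens in compound Q. The bond enters the fused system at a five-membered ring in compound P and at a six-membered ring in compound Q.

A: Around C1-C6 of compound P, C7 belongs to a fused ring, C5 bears a hydrogen, C4 bears a sulfur substituent and C8 bears a hydrogen. At the saddle point C4 of compound P faces C5 and C8 faces C7.

B: Next to the axis of compound Q, C19 belongs to a fused ring, C13 bears a hydrogen, C15 bears a sulfur substituent and C17 bears a hydrogen. In the flat form of compound Q C15 lines up with C13, and C17 with C19.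

A: Each molecule has a single computed transition state here, and more may exist.

B: Start with the first drawing. The angle between the two ring planes of compound P is about 75° in the form it leaves, 7° at the saddle and about 70° in the form it reaches. The torsion angle C4-C1-C6-C7 of compound P measures -169° in the transition state. C1-C6 of compound P keeps the value 1.48 Å from start to end. The angle C1-C6-C5 of compound P is 126° in the form it leaves, 124° at the saddle and 126° in the form it reaches.

A: S3 carries a methyl group. Where C4 of compound P passes C5, the nearest approach is S3···H5 at 2.28 Å. H2 sits on the methyl group of the six-membered ring, and H8 on the benzene ring. Where C8 of compound P passes C7, the nearest approach is H8···H2 at 1.93 Å.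

B: Now the second drawing. The angle between the two ring planes of compound Q goes from about 80° in the form it leaves to 6° at the saddle and to about 65° in the form it reaches. The torsion angle C15-C12-C16-C19 of compound Q measures 169° at the saddle. C12-C16 of compound Q stays at 1.49 Å throughout. In the form it leaves the angle C17-C12-C16 of compound Q is 123°, at the transition state 123°, in the form it reaches 122°.

A: S11 carries the methylene of the amide chain. At the transition state, where C15 of compound Q meets C13, S11···H13 is down to 2.25 Å. H17 sits on the ring with two nitrogens, and H20 on the second ring of the naphthalene unit. At the saddle point, where C17 of compound Q meets C19, H17···H20 is down to 1.76 Å.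

B: Gas-phase electronic energy is meant, measured from the starting minimum.

A: The calculation shows a 14.8 kcal/mol barrier for compound P and a barrier of 20.6 kcal/mol for compound Q.

B: Each barrier comes from one starting conformer only.

A: End minus start of compound P is 0.5 kcal/mol, too little to call one the lower. The end minus the start of compound Q is 0.5 kcal/mol, too little to call one the lower.

B: The potential was fitted to ωB97M-V/def2-TZVPD.

A: How do the two barriers stand against each other?

B: The barrier of compound Q is 5.8 kcal/mol higher than that of compound P.

A: Away from the moving bond, compound P carries the sugar and compound Q carries the nitrobenzene chain.

B: The molecules differ in more than the groups beside the axis.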